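In `[CH:9]#[N+:5][O-:6].CN(C)[C:1]#[N:3]>>CN(C)[c:1]1[o:6][n:5][cH:9][n:3]1` two bonds have to be made, C9-N3 and O6-C1. The three other bonds in play, N5-O6, C9-N5 and N3-C1, link the same atoms in the product.

As drawn, from left to right, this step is a 1,3-dipolar cycloaddition of a nitrile oxide to a nitrile.

What does the nitrile oxide bring? `[CH:9]#[N+:5][O-:6]` supplies a chain of three heavy atoms, C9, N5 and O6. C9 carries one hydrogen and is joined to N5 by a triple bond. N5 bears the formal positive charge. O6 is joined to N5 by a single bond and bears the formal negative charge. C9 and O6 are the two ends of the chain, and each of them takes up one new bond.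

What does the nitrile bring? `CN(C)[C:1]#[N:3]` supplies the cyano group, with C1 and N3 joined by a triple bond. C1 carries a dimethylamino group through its nitrogen, and N3 is the terminal atom. The two methyl groups and the bond from the amino nitrogen to C1 stand outside the list of bonds that change.

Which end meets which? The labels pair C9 with the terminal N3, and O6 with C1, the carbon that bears the dimethylamino group.

What is new in the product? `CN(C)[c:1]1[n:3][cH:9][n:5][o:6]1` holds a five-membered ring, closed by the new bonds C9-N3 and O6-C1, and the formal charges of the nitrile oxide are absent. C1 bears O6, N3 and the dimethylamino group. C9 bears N3, N5 and its hydrogen. N5 and N3 are ring atoms with two ring neighbours each.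

Geometries from B3LYP-D3(BJ)/def2-SVP; on them electronic energies in the gas phase, barriers from the separated molecules. At B3LYP-D3(BJ)/def2-SVP this step's barrier is 10.9 kcal/mol, at B3LYP-D3(BJ)/def2-TZVP 12.8 kcal/mol: a move by +1.9 kcal/mol. Its class, 56 steps computed alike, has a median of +2.6 kcal/mol for that change, with eight of ten from +1.9 kcal/mol to +3.4 kcal/mol: this step lies at the lower edge of that span. What to allow for on a next step of this class computed alike: 0.8 kcal/mol around the barrier at B3LYP-D3(BJ)/def2-SVP with the class's median added, as in eight of ten or more of these steps. For this step too the sum came within the allowance: 13.5 kcal/mol, 0.7 kcal/mol from its barrier at B3LYP-D3(BJ)/def2-TZVP; taken as it is, the barrier at B3LYP-D3(BJ)/def2-SVP misses that at B3LYP-D3(BJ)/def2-TZVP by 1.9 kcal/mol; this step is itself among the 56 steps counted.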